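`O(CCn1[c:3](nc2ccccc21)[C@H:2]1[CH2:7][NH:1][CH2:4][CH2:5][CH2:6]1)c1ccccc1`

The part that moves is the saturated ring C2-C7-N1-C4-C5-C6, shown here in the whole molecule: `O(CCn1[c:3](nc2ccccc21)[C@H:2]1[CH2:7][NH:1][CH2:4][CH2:5][CH2:6]1)c1ccccc1`. The motion is a piperidine ring moving out of its chair. Follow the loop of atoms and you will find N1 across from C6, and C2 across from C4. C2 is the only substituted carbon of the ring: besides one hydrogen, it carries a benzimidazole through the bond C2-C3. The nitrogen beside C3 bears an ethyl chain that ends in a phenoxy group. N1 carries H1, and C4, C5, C6 and C7 each carry two hydrogens. The geometries and energies are those of the neural network potential OrbMol v2. Every bond stays in place during this motion, and the drawing stays the same from start to end; only the turn about each ring bond changes.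

That leaves several questions open. Which way do C3 and H1 point at the start? Is this chair the lower of the two? Where does the ring go, and how much pucker does it carry along the way? What happens to the shape at N1? In the chair, C3 on C2 is axial and H1 on N1 is axial. Whether this chair is the lower of the two was not computed. The ring begins as a chair and ends as a twist-boat. The total pucker of the ring reads 0.55 Å at the transition state, against 0.53 Å in the chair and 0.76 Å in the twist-boat. The total of the bond angles around N1 moves from about 330° through 329° at the saddle point to about 330°. The potential was trained to match ωB97M-V/def2-TZVPD. Now take the energies along that same path. Barriers start from the starting form, in gas-phase electronic energy. The climb out of the chair is a 9.3 kcal/mol barrier. The path started from a single starting conformer. The end lies 4.1 kcal/mol above the start, and the twist-boat faces a barrier of 5.2 kcal/mol for the way back. Other ways out of this chair, and the other chair, were not computed.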